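`O=[N+]([O-])c1ccc(N2[CH2:6][CH:9]=[CH:7][CH2:8]2)cc1`

A: Take the carbons that lose hydrogen. C6 and C8 are both bonded to the ring nitrogen, C6 carries H6 and C8 carries H8, and each of the two keeps a second hydrogen.

B: What sits next to them?

A: C6 is joined to C9 and C8 to C7, and C9 and C7 share a double bond. The nitrogen belongs to a five-membered ring with one double bond. Outside that ring the nitrogen carries a benzene ring, with a nitro group para to it.

B: Write the step down.

A: The step runs `O=[N+]([O-])c1ccc(N2[CH2:6][CH:9]=[CH:7][CH2:8]2)cc1>>O=[N+]([O-])c1ccc(-n2[cH:6][cH:9][cH:7][cH:8]2)cc1.[H][H]`. As drawn, from left to right, this step is a loss of dihydrogen from a five-membered ring (a 1,4-elimination across the ring).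

B: Which bonds does the drawing make change?

A: H6-C6 breaks, C8-H8 breaks, and H6-H8 forms. In the ring on the right, C6-C9 rises to a double bond, C7-C8 rises to a double bond, and C9-C7 drops to a single bond.

B: And the nitro group and the benzene ring?

A: Their bonds stand alike on both sides of the drawing.

B: Then the open matters lie along the path. Give me the conventions for it.

A: By bond order is meant the Wiberg bond order in the IAO basis. Unless something else is named, an energy here is an electronic energy at B3LYP-D3(BJ)/def2-SVP in the gas phase, and a barrier is counted from the minimum at the reactant end of the path.

B: Where on the path does the transition state lie?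

A: The transition state comes at 36% of the stretch of the path in which the bonds change.

B: What do H6-H8, H6-C6 and C8-H8 look like there?

A: 36% into the stretch of the path in which the bonds change, the electronic energy at B3LYP-D3(BJ)/def2-SVP in the gas phase stands at 57.3 kcal/mol above the minimum at the reactant end of the path; H6-H8 is 1.10 Å long (bond order 0.40), H6-C6 is 1.50 Å long (0.48), C8-H8 is 1.50 Å long (0.48).

B: How high is the barrier?

A: The calculation gives a barrier in electronic energy above the minimum at the reactant end of the path at B3LYP-D3(BJ)/def2-SVP in the gas phase that comes to 57.3 kcal/mol. Beside it stands a barrier in electronic energy above the minimum at the reactant end of the path at ωB97M-V/def2-TZVP//B3LYP-D3(BJ)/def2-SVP in the gas phase that comes to 58.4 kcal/mol.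

B: How far have the three bonds gone by that point?

A: The three forming and breaking bonds have made 45% of their change in bond order at the transition state, on average: by that measure (under 40% early, over 60% late) it is central; where it lies on the way, in per cent of the stretch, is another measure.

B: Which of C8-H8 and H6-C6 stands further on at the transition state?

A: C8-H8 and H6-C6 are about equally far along at the transition state.

B: Do those two change one after the other, or in one go?

A: Along the path C8-H8 and H6-C6 change together.

B: And C8-H8 beside H6-H8?

A: Along the path C8-H8 and H6-H8 change together. The path runs in one stage.

B: Now the stretch beyond the transition state: what do H6-H8, H6-C6 and C8-H8 show there?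

A: 92% into the stretch of the path in which the bonds change, the electronic energy at B3LYP-D3(BJ)/def2-SVP in the gas phase stands at 29.1 kcal/mol above the minimum at the reactant end of the path; H6-H8 is 0.77 Å long (bond order 0.92), H6-C6 is 2.07 Å long (0.05), C8-H8 is 2.07 Å long (0.05). At 92% of that stretch the path is not yet at its end: the energy there lies 16.0 kcal/mol above the minimum at the product end of the path. The calculation has a reaction energy in electronic energy between the minima at the two ends of the path at B3LYP-D3(BJ)/def2-SVP in the gas phase that comes to 13.1 kcal/mol.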